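Start with the drawing, and with what sits on or next to the reacting atoms: `COC(=O)C[N+:5](=[CH2:8])[O-:7].C[C:4]#[CH:1]>>COC(=O)C[N:5]1[CH2:8][CH:1]=[C:4](C)[O:7]1`. As drawn, from left to right, this step is a 1,3-dipolar cycloaddition of a nitrone to an alkyne.

What does the nitrone bring? Its three reacting atoms stand in a row: C8, N5, O7. C8 is an unsubstituted methylene end, with two hydrogens and a double bond to N5. N5 bears the formal positive charge, and its third substituent is a methylene group that carries the methyl ester. O7 bears the formal negative charge and is bonded to N5 alone. The ester group therefore stands one carbon away from N5, outside the reacting atoms.

And the alkyne? Its two reacting atoms are the ends of the triple bond. How do you tell them apart? C1 is the terminal carbon and bears one hydrogen, while C4 bears the methyl group.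

Which atom meets which? Read the labels: C8 pairs with C1, and O7 pairs with C4. The methylene end of the nitrone bonds to the hydrogen-bearing carbon of the alkyne, and the oxygen bonds to the methyl-bearing carbon. Two bonds form, C8-C1 and O7-C4. In the same step C8-N5 drops to a single bond, and C1-C4 changes from a triple to a double bond.

What is new in the product? It has a ring of five atoms, with nitrogen and oxygen as neighbours and a double bond in the ring between the former alkyne carbons. The formal charges are gone.

In this class two molecules meet at the saddle point; level, geometries and harmonic frequencies: B3LYP-D3(BJ)/def2-SVP, gas phase; both barriers count from the separated molecules. Added here is the change in zero-point energy, the energy that a molecule's vibrations keep even at absolute zero. The barrier goes from 5.5 kcal/mol in electronic energy to 7.0 kcal/mol with zero-point energy: by +1.5 kcal/mol. Four in five of 203 counted reactions of the class show a correction from +0.8 kcal/mol to +1.4 kcal/mol, median +1.1 kcal/mol. Among these reactions a correction of +1.1 kcal/mol brought the electronic barrier to the one with zero-point energy, within a margin of 0.3 kcal/mol, in at least four cases in five. Here: 5.5 kcal/mol plus 1.1 kcal/mol makes 6.6 kcal/mol, against 7.0 kcal/mol computed: 0.4 kcal/mol apart, outside the margin.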